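Bonds to make and break, read off `CN(C)C(=O)[C:8](/[CH:2]=[CH:6]\[CH:7]=[CH2:1])=[CH2:4]>>CN(C)C(=O)[C:8]1=[CH:2][CH:6]=[CH:7][CH2:1][CH2:4]1`: C1-C4 is the one bond to make, none is broken outright, and five others change their order. The step drawn here, read from left to right, is a 6 pi electrocyclic ring closure.

The reactant is an open chain of six carbons, with C4 at one end and C1 at the other, both drawn as methylene ends. Three carbon-carbon double bonds stand along that chain: C8-C4, C6-C2 and C1-C7. Single bonds, C2-C8 and C7-C6, link them. The middle double bond, C6-C2, is drawn cis, with C8 and C7 on the same side of it. C8 is the one carbon of the chain that bears a substituent: the dimethylamide group, a carbonyl carbon joined to a nitrogen that carries two methyl groups. C2, C6 and C7 each carry one hydrogen. None of the atoms of the amide group has a label, and none of its bonds changes.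

C1-C4 forms as a new single bond and joins the two methylene ends. C8-C4 drops to a single bond, and so do C1-C7 and C6-C2. C2-C8 rises to a double bond, and C7-C6 rises to a double bond. The product is new in its six-membered carbon ring, in which C1 and C4 stand as neighbouring methylene groups and C8 keeps the dimethylamide group on a ring double bond.

Both barriers are electronic energies in the gas phase, counted from the reactant at its lowest located minimum, on geometries from B3LYP-D3(BJ)/def2-SVP. At B3LYP-D3(BJ)/def2-SVP this step's barrier is 24.8 kcal/mol, at ωB97M-V/def2-TZVP 27.4 kcal/mol: a move by +2.6 kcal/mol. That move has a median of +1.8 kcal/mol in its class (171 steps computed alike) and runs from +1.0 kcal/mol to +3.1 kcal/mol in eight of ten: this step lies inside that span. For a next step of this class computed alike: add the class's median to the barrier at B3LYP-D3(BJ)/def2-SVP and allow for 1.3 kcal/mol: so near the sum came to the barrier at ωB97M-V/def2-TZVP in eight of ten or more of these steps. Tried on this step: 26.6 kcal/mol expected, 27.4 kcal/mol found at ωB97M-V/def2-TZVP: off by 0.8 kcal/mol, inside the allowance.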